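Asked for the step `C[C:2]1(C)[N:4]=[N:6][C:1](COC(F)(F)F)(COC(F)(F)F)[S:8]1>>C[C:2](C)=[S+:8][C-:1](COC(F)(F)F)COC(F)(F)F.[N:4]#[N:6]` are the height of its barrier, the lengths of its two breaking bonds at the transition state and the character of that transition state. The forecaster pictured a five-membered ring that expels dinitrogen, and it thought the stability of that small molecule would drive the whole step.

The step drawn here, read from left to right, is a loss of dinitrogen from a 2,5-dihydro-1,3,4-thiadiazole to a reactive thiocarbonyl ylide, which goes on to a thiirane in the Barton-Kellogg olefination.

As drawn, S8 links C2 and C1, and N4 and N6, joined by a double bond, link the same two carbons on the other side. C2 bears two methyl groups and C1 bears two trifluoromethoxymethyl groups. C2-N4 and N6-C1 break, and N4 and N6 leave as dinitrogen. On the product side S8 carries a formal positive charge and C1 a formal negative charge, and C2-S8 rises to a double bond and N4-N6 to a triple bond.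

The forecaster reasoned that the methyl groups would donate electron density and support partial positive character at C2. The forecaster argued that the trifluoromethoxymethyl groups would withdraw electrons and resist positive character at C1 during bond stretching. The forecaster concluded that the two bonds should break unevenly. It expected C2-N4 to be clearly the longer of the two at the transition state, while N6-C1 should stay only modestly stretched. The forecaster assumed that gentle warming would be enough for the loss of dinitrogen, and it thought the groups on C1 might raise the barrier slightly. The forecaster reasoned that the step should be strongly downhill, so it expected an early transition state with both bonds still short of fully broken.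

What do the two breaking bonds look like in the reactant, with nothing yet moved? The optimised ring has C2-N4 at 1.47 Å at the reactant end of the path and N6-C1 at 1.50 Å. And how far have they stretched at the saddle point? On the side of the methyl groups the calculation has C2-N4 at 1.90 Å at the transition state. The forecast of 2.20 Å for C2-N4 was 0.30 Å too long. On the side of the trifluoromethoxymethyl groups stands N6-C1 at 2.15 Å. The forecast of 1.90 Å for N6-C1 was 0.25 Å too short. Side by side, C2-N4 at the transition state, 1.90 Å, is shorter than N6-C1, 2.15 Å.

How high is the climb to that structure? Barriers are counted from the minimum at the reactant end of the path; unless something else is named they are given in electronic energy, in the gas phase, at ωB97M-V/def2-TZVP//B3LYP-D3(BJ)/def2-SVP. The step as a whole comes with a 3.8 kcal/mol reaction energy in electronic energy between the minima at the two ends of the path at ωB97M-V/def2-TZVP//B3LYP-D3(BJ)/def2-SVP in the gas phase. At this level, the forecast of a strongly downhill step put that reaction energy too low. What does a surrounding medium do to the climb? For the nonpolar case, going from the gas phase to the SMD (solvation model based on density) continuum model of toluene at B3LYP-D3(BJ)/def2-SVP, in electronic energy, moves the barrier, counted from the minimum at the reactant end of the path, by 0.5 kcal/mol, which counts as about the same. For the polar case, going from the gas phase to the SMD (solvation model based on density) continuum model of acetonitrile at B3LYP-D3(BJ)/def2-SVP, in electronic energy, raises the barrier, counted from the minimum at the reactant end of the path, by 1.2 kcal/mol. And how much does the choice of functional matter for the height? Across the functionals, with the saddle point and the minima on both sides kept as optimised at B3LYP-D3(BJ)/def2-SVP, the barrier in electronic energy above the minimum at the reactant end of the path in the gas phase comes to 27.9 kcal/mol at B3LYP-D3(BJ)/def2-SVP, 31.1 kcal/mol at M06-2X/def2-TZVP, 36.5 kcal/mol at ωB97X-D/def2-SVP, 33.1 kcal/mol at ωB97X-D/def2-TZVP and 32.5 kcal/mol at ωB97M-V/def2-TZVP. The blind forecast of 26.0 kcal/mol for the barrier in electronic energy above the minimum at the reactant end of the path at ωB97M-V/def2-TZVP//B3LYP-D3(BJ)/def2-SVP in the gas phase was 6.5 kcal/mol too low.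

What remains is the character of the transition state. Along the reaction coordinate, the path has a single stage. For the electronic picture of the saddle point, by bond order is meant the Wiberg bond order in the IAO basis, by charge the IAO charge, at B3LYP-D3(BJ)/def2-SVP. The two breaking bonds appear there as C2-N4 with a bond order of 0.49 at the transition state and N6-C1 with a bond order of 0.39. Beside them the same structure shows C2-S8 with a bond order of 1.12 and N4-N6 with a bond order of 2.48. Between the breaking pair, the bond order of C2-N4 at the transition state, 0.49, is larger than that of N6-C1, 0.39. Set against the two ends of the path, C2-N4 stands at 50% of its change in bond order at the transition state, and N6-C1 stands at 59% of its change in bond order. The two breaking bonds have made 55% of their change in bond order on average, and the structure has a synchronicity of 0.92 at the transition state. The blind forecast that the transition state would be early does not hold: this is a central transition state.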